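`O=S(=O)(C[C@@H]1[C@H](O)[C@H](O)[C@H](CO)[N@+:1]1([CH2:9][CH:6]=[CH2:2])[O-:5])c1ccccc1`

The first thought on seeing the structures goes to the negatively charged oxygen O5: `O=S(=O)(C[C@@H]1[C@H](O)[C@H](O)[C@H](CO)[N@+:1]1([CH2:9][CH:6]=[CH2:2])[O-:5])c1ccccc1>>S(=O)(=O)(c1ccccc1)C[C@H]1[N:1]([O:5][CH2:2][CH:6]=[CH2:9])[C@@H](CO)[C@@H](O)[C@H]1O`. The forecaster reasoned that in the gas phase this oxide would be a high-energy, very nucleophilic reactant. That should lower the barrier.

In the drawing, C2-O5 forms and C9-N1 breaks, while C2-C6 becomes a single bond and C6-C9 turns into a double bond. The drawing shows a [2,3]-sigmatropic shift of an N-allyl amine oxide.

What might push the barrier the other way? The forecaster argued that the ring hydroxyl groups and the hydroxymethyl group would make weak contacts to O5. Such contacts should stabilise the reactant and reduce the nucleophilicity of the oxygen. They should also weaken somewhat at the saddle point. The forecaster expected a barrier raised by these contacts.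

Is there any help from the substituents? The forecaster thought the sulfonylmethyl group would make the nitrogen a better leaving centre. From these opposing effects the forecaster judged a single value for the barrier.

What should the transition state look like? The forecaster reasoned that the C9-N1 bond would be weak and the overlap among the reacting atoms poor. Both partial bonds should then be long at the saddle point. The forming C2-O5 bond should be the longer of the two. The forecaster pictured a slightly dissociative transition state.

How high is the step in the calculation? For all that comes now, gas-phase electronic energy is meant, measured from the minimum on the reactant side. The geometries and energies stem from OrbMol v2, a neural network potential. This step carries a barrier of 28.8 kcal/mol. The blind guess of 18.0 kcal/mol for the barrier was 10.8 kcal/mol too low. The barrier is that of a single initial conformer.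

What does the step yield in energy? Reactant and product differ by a -5.9 kcal/mol reaction energy between the minima at either end.

How far have the bonds changed at the saddle point? Here bond orders are of Wiberg's kind, from GFN2-xTB. The two bonds drawn as forming and breaking show a bond order of 0.44 for C2-O5 at the transition state and a bond order of 0.32 for C9-N1. The two carbon-carbon bonds of the allyl unit show a bond order of 1.52 for C6-C9 and a bond order of 1.40 for C2-C6.

And the distances? The breaking bond has C9-N1 of length 1.51 Å at the reactant end of the path, set beside C9-N1 measuring 2.04 Å at the saddle point. The forecast of 1.95 Å for C9-N1 lay 0.09 Å too short. The forming bond has C2-O5 at 1.92 Å in the transition state, set beside C2-O5 at 1.44 Å at the end of the path. The blind forecast of 2.10 Å for C2-O5 in the transition state was 0.18 Å too long. The potential mimics ωB97M-V/def2-TZVPD. The energy of the saddle point was lowered by three tenths of a kcal/mol, a correction fitted to DFT on like steps. The drawing leaves out a hydrogen bond from a hydroxyl hydrogen to O5, present at all three points.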